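`[CH:6]#[N+:3][O-:9].COC(=O)[C:1](CO)=[CH2:4]`

Start with the ring where the bonds change: at the saddle point the reacting atoms C6, N3, O9, C4 and C1 form a ring of five atoms, in the step `[CH:6]#[N+:3][O-:9].COC(=O)[C:1](CO)=[CH2:4]>>COC(=O)[C@:1]1(CO)[CH:6]=[N:3][O:9][CH2:4]1`. Now the left side of the arrow, one partner at a time. In `[CH:6]#[N+:3][O-:9]` three heavy atoms make a chain: C6 carries one hydrogen and a triple bond to N3, N3 bears the formal plus charge, and O9 at the other end bears the formal minus charge. In `[CH2:4]=[C:1](CO)C(=O)OC` the double bond runs between C1 and C4. C4 is a methylene end, and C1 carries both substituents, the methyl ester group and the hydroxymethyl group.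

Then the right side. The product `COC(=O)[C@:1]1(CO)[CH:6]=[N:3][O:9][CH2:4]1` has a ring of five atoms, and going round it reads C1, C6, N3, O9, C4 and back to C1. Two bonds form in the same step: C6-C1 forms, and O9-C4 forms. Which end goes where comes straight from the drawing: the carbon end of the chain is bonded to the carbon bearing the ester group, and the oxygen end is bonded to the methylene end. C1-C4 drops to a single bond. C6-N3 drops to a double bond, and C6 keeps its one hydrogen. N3-O9 is drawn single on both sides of the arrow, and the formal charges on N3 and O9 are absent from the product as drawn. The ester and hydroxymethyl groups hold no reacting atom and stay on C1, which is drawn as a stereocentre in the product. At the transition state the ester carbonyl group is s-trans to the C1-C4 double bond.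

How high is the barrier to closing this ring?

Each number in a solvent rests on single points at the gas-phase geometries, in electronic energy at B3LYP-D3(BJ)/def2-SVP, and is set against the gas phase; the barrier is counted from the complex of the two partners; up to 0.5 kcal/mol counts as about the same. For this saddle point the calculation gives a barrier of 17.0 kcal/mol in the gas phase. With the conductor-like model, acetonitrile raises the barrier by 0.8 kcal/mol; toluene raises it by 0.5 kcal/mol: the second counts as about the same as in the gas phase. With SMD, acetonitrile lowers the barrier by 0.5 kcal/mol; toluene lowers it by 0.2 kcal/mol: both count as about the same as in the gas phase. Between the conductor-like model and SMD the barrier differs most for acetonitrile: by 1.3 kcal/mol, SMD's being the lower. The charges are IAO charges. The labelled atoms are C6, N3 and O9 of the chain and C1 and C4 of the double bond as drawn: at them C6-C1 and O9-C4 form, C6-N3 drops to a double bond and C1-C4 drops to a single bond. At the transition state the labelled atoms bear 0.28 e less charge, signs aside, than at the reactant end of the path. In every 100 steps computed alike whose labelled atoms bear over 0.10 e less charge, signs aside, at the transition state, acetonitrile in the conductor-like model lowers the barrier in 30, raises it in 35 and leaves it about the same in 35: this step belongs to the 35 with the higher barrier; in SMD acetonitrile leaves this step's barrier about the same.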